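I start with the drawing. The first molecule, `C1CC1[C:7]([CH:1]=[CH2:6])=[O:2]`, has a carbonyl carbon, C7, with three neighbours: the oxygen O2, the vinyl carbon C1 and a cyclopropyl group. C1 is double-bonded to the end carbon C6, and C6 carries two hydrogens and no other group. The atoms O2, C7, C1 and C6 make one chain of four atoms with two double bonds. The cyclopropyl group hangs on that chain at C7.

The second molecule, `C1[CH:8]=[CH:9]1`, is cyclopropene. Its double bond, C8-C9, lies in a ring of three carbons, and the third ring atom is a methylene. C8 and C9 each carry one hydrogen and no other group.

Now the bonds. Two new bonds form: C6-C8 and O2-C9. C8-C9 drops to a single bond. C7-O2 drops to a single bond, and so does C6-C1. C1-C7 rises to a double bond. I write the whole change as `C1CC1[C:7]([CH:1]=[CH2:6])=[O:2].C1[CH:8]=[CH:9]1>>C1CC1[C:7]1=[CH:1][CH2:6][C@@H:8]2C[C@@H:9]2[O:2]1`. The product has a six-membered ring that holds one oxygen, and a cyclopropane ring shares one edge with it.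

Where is the fork? The list of bonds gives none, since both paths have the same list. The paths go by two names, exo and endo. At each transition state the reacting atoms form a ring of six atoms. The exo path ends at `[CH:1]1=[C:7](C2CC2)[O:2][C@H:9]2C[C@H:8]2[CH2:6]1` and the endo path at `[CH:1]1=[C:7](C2CC2)[O:2][C@@H:9]2C[C@@H:8]2[CH2:6]1`. These two drawings are mirror images, and the hand drawn is arbitrary: each path gives both enantiomers.

What would one expect from the structures alone? The forecaster reasoned that the methylene alone would carry the difference between the two approaches. The forecaster pictured that methylene folded over the chain in the endo approach. It thought that the two methylene hydrogens could interact favorably with the pi system over C1, C7 and O2. It reasoned that the exo approach would lose those contacts. It judged that the cyclopropyl group on C7 would block the endo approach only weakly. The forecaster expected that the endo transition state would lie below the exo one. The forecaster guessed a figure for the gap as well.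

Now the energies. The level is ωB97M-V/def2-TZVP//B3LYP-D3(BJ)/def2-SVP in the gas phase and the energies are given in electronic energy, unless something else is named; a barrier is counted from the separated molecules. The order of the two barriers: the blind forecast that the endo path would have the lower barrier holds: the barrier in electronic energy above the separated molecules at ωB97M-V/def2-TZVP//B3LYP-D3(BJ)/def2-SVP in the gas phase on the exo path, 16.3 kcal/mol, is higher than that on the endo path, 11.8 kcal/mol. As for the size of the gap, the blind forecast of 1.5 kcal/mol for the gap by which the endo path would lie below the other, both barriers taken in electronic energy above the separated molecules at ωB97M-V/def2-TZVP//B3LYP-D3(BJ)/def2-SVP in the gas phase, came out 3.0 kcal/mol too small.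

I commit to the verdict on the fork. The endo path is favoured over the exo path, of the paths computed. In the calculation, the barrier in electronic energy above the separated molecules at ωB97M-V/def2-TZVP//B3LYP-D3(BJ)/def2-SVP in the gas phase of the endo path lies 4.5 kcal/mol below that of the exo path.

What about the ends of the two paths? Both products have the same atoms and the same connections. The reaction energy in electronic energy between the separate, relaxed molecules of the two sides at ωB97M-V/def2-TZVP//B3LYP-D3(BJ)/def2-SVP in the gas phase on the exo path, -52.6 kcal/mol, and that on the endo path, -52.6 kcal/mol, are about the same.

Next I go to the transition states and ask how far the bonds have come. I need a yardstick for that. The bond orders are of Wiberg's kind, in the IAO basis, at B3LYP-D3(BJ)/def2-SVP. Where on each path does the saddle point stand? The transition state is early in both paths.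

Now the two forming bonds, one path beside the other. The two paths are about the same in the mean share of their change in bond order that the two forming bonds have made, the share of its change in bond order that C6-C8 has made and the share of its change in bond order that O2-C9 has made, all at the transition state.

What differs, then? The measure left to me is synchronicity. The synchronicity at the endo transition state, 0.73, is smaller than that at the exo transition state, 0.79. On the endo side I can name the pair: C6-C8 is further along than O2-C9 at the endo transition state.

One last question: how do the barriers look at the level that made the geometries? The barrier in electronic energy above the separated molecules at B3LYP-D3(BJ)/def2-SVP in the gas phase on the endo path, 5.6 kcal/mol, is lower than that on the exo path, 9.7 kcal/mol.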